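Take the step as drawn, and look at the groups on and next to the reacting atoms: `CC[C@@H:8](Cc1ccccc1)[C:4](=O)[CH:5]=[N+:6]=[N-:3]>>CC[C@@H:8](Cc1ccccc1)[CH:5]=[C:4]=O.[N:6]#[N:3]`. The step drawn here, read from left to right, is a Wolff rearrangement.

What sits at the reacting atoms on the left? The molecule is the diazo ketone `CC[C@@H:8](Cc1ccccc1)[C:4](=O)[CH:5]=[N+:6]=[N-:3]`. C4 is its carbonyl carbon, bonded to C8 on one side and to C5 on the other. C5 carries one hydrogen and the diazo unit, with a positive formal charge on N6 and a negative formal charge on the terminal N3. And C8? It is a stereocentre bearing an ethyl group, a benzyl group and a hydrogen, and its bond to C4 is one of the bonds that break.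

What stands on the right? You find two molecules: the ketene `CC[C@H:8]([CH:5]=[C:4]=O)Cc1ccccc1` and dinitrogen `[N:6]#[N:3]`. Which bonds are gone? C8-C4 breaks, and C5-N6 breaks, which parts the two nitrogen atoms from the carbon skeleton. Which bond is new? C8-C5 forms, and the stereocentre C8 is drawn with C5 in the place that C4 holds on the left. What has become of the bond between the two former diazo and carbonyl carbons? C4-C5, single on the left, rises to a double bond, and C4 has a double bond to oxygen as well. And the nitrogen pair? N6-N3, drawn double on the left, is a triple bond on the right, and neither nitrogen carries a formal charge there.

Both reaction energies are differences between the separate, relaxed molecules of the two sides, product side less reactant side; the geometries, the harmonic frequencies and the energies all come from one level, B3LYP-D3(BJ)/def2-SVP in the gas phase; throughout this class one molecule becomes two. The electronic reaction energy of this step, -20.4 kcal/mol, becomes -23.4 kcal/mol with zero-point energy: the correction amounts to -3.0 kcal/mol. Splitting one molecule into two turns some vibrations into free motion; each vibration holds zero-point energy even at absolute zero, and the product side carries less of that energy. Whatever the class, over 8,144 computed steps in which one molecule becomes two, the largest with 24 non-hydrogen atoms, the corrections have their median at -3.8 kcal/mol; -5.0 kcal/mol to -2.4 kcal/mol holds four in five; where no class is known, take 3.8 kcal/mol off the electronic reaction energy and keep a margin of 1.4 kcal/mol. Counting this class alone, 110 steps give a median correction of -2.9 kcal/mol, four in five between -3.0 kcal/mol and -2.7 kcal/mol; this step lies at the lower end of that range. With the class known, take 2.9 kcal/mol off a further step's electronic reaction energy to get the one with zero-point energy, with a margin of 0.2 kcal/mol (how far that range reaches from its median); a margin here is on the correction alone, not on the reaction energy's own accuracy. For this step the count of molecules alone leads to -24.2 kcal/mol, the calculation to -23.4 kcal/mol: a gap of 0.8 kcal/mol, inside the count's margin of 1.4 kcal/mol. Worked with the class's median, -20.4 kcal/mol less 2.9 kcal/mol comes to -23.3 kcal/mol, 0.1 kcal/mol from the computed -23.4 kcal/mol, inside the class's margin of 0.2 kcal/mol; here the class's rule comes nearer. B3LYP-D3(BJ)/def2-SVP puts this step's electronic reaction energy too high: on the same geometries ωB97M-V/def2-TZVP gives -31.3 kcal/mol.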